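`C[N+:1](C)([CH2:8][CH3:3])[CH-:9]C#N`

What does swapping the cyano group on C9 for a 2-furyl group do to this step?

Begin with what the drawing shows. The cyano member is `C[N+:1](C)([CH2:8][CH3:3])[CH-:9]C#N>>[CH2:3]=[CH2:8].C[N:1](C)[CH2:9]C#N`, and the 2-furyl member sets out from `C[N+:1](C)([CH2:8][CH3:3])[CH-:9]c1ccco1`. N1 carries the formal positive charge and two methyl groups. C9, bonded to N1, carries the formal negative charge and the group we vary. C8 and C3 make up the ethyl group on N1, and H3 sits on C3.

Three drawn bonds change. H3-C9 forms, H3-C3 breaks and C8-N1 breaks, while C3-C8 rises to a double bond. The varied group therefore stands directly on an atom that gains a bond. Two questions open up from here. How high is the barrier with each group? And at the transition state, how far has each bond come?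

Take the energies to begin with: unless something else is named, an energy here is an electronic energy at ωB97M-V/def2-TZVP on geometries from B3LYP-D3(BJ)/def2-SVP in the gas phase, and a barrier is counted from the reactant at its lowest located minimum. In the calculation, going from the cyano member to the 2-furyl member lowers the barrier in electronic energy above the reactant at its lowest located minimum at ωB97M-V/def2-TZVP//B3LYP-D3(BJ)/def2-SVP in the gas phase by 5.2 kcal/mol, from 26.0 kcal/mol to 20.8 kcal/mol.

Now look at each transition state, with one convention in hand: charges are IAO charges and bond orders are Wiberg bond orders in the IAO basis, at B3LYP-D3(BJ)/def2-SVP. The group stands on C9. The bond to ask about next is H3-C9, the one that forms at that atom. H3-C9 at the transition state of the 2-furyl member, 1.71 Å, is longer than that bond at the transition state of the cyano member, 1.60 Å. At the other end of the moving hydrogen lies H3-C3. H3-C3 at the transition state of the 2-furyl member, 1.21 Å, is shorter than that bond at the transition state of the cyano member, 1.25 Å. How do these two bonds compare within each member? H3-C3 and H3-C9 are about equally far along at the transition state of the cyano member. At the transition state of the 2-furyl member, H3-C3 and H3-C9 are about equally far along.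

What about C8-N1, the third bond? At the transition state of the cyano member, C8-N1 is further along than H3-C9, and at the transition state of the 2-furyl member, C8-N1 is further along than H3-C9. The two members are about the same in the C8-N1 distance, the charge on H3, the charge on C3 and the charge on N1, all at the transition state.

Now for the charges on two of the reacting carbons. C9 bears the varied group, and the charge on C9 at the transition state of the 2-furyl member, -0.21 e, is more positive than that at the transition state of the cyano member, -0.25 e. At C8, the charge on C8 at the transition state of the 2-furyl member, -0.28 e, is more negative than that at the transition state of the cyano member, -0.25 e.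

Where along the path does each saddle point sit? The transition state of the cyano member is central, and the transition state of the 2-furyl member is early.

The path ends at `C=C` and an amine, `CN(C)CC#N` for one member and `CN(C)Cc1ccco1` for the other. As computed, the reaction energy in electronic energy between the separate, relaxed molecules of the two sides at ωB97M-V/def2-TZVP//B3LYP-D3(BJ)/def2-SVP in the gas phase for the 2-furyl member, -24.9 kcal/mol, is lower than that for the cyano member, -14.8 kcal/mol.

How does the barrier go with the H3-C9 distance at the transition state in these two members?

In this pair the lower barrier in electronic energy above the reactant at its lowest located minimum at ωB97M-V/def2-TZVP//B3LYP-D3(BJ)/def2-SVP in the gas phase goes with the longer H3-C9 distance at the transition state.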